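Which groups sit at the reacting atoms of `Brc1ccc([CH2:7][OH:3])cc1.CC/[CH:2]=[N:1]/C>>Brc1ccc([CH:7]=[O:3])cc1.CC[CH2:2][NH:1]C`? C7 carries O3, H7 and a benzene ring with a bromine para to it, and O3 carries H3. C2 carries an ethyl group and is double-bonded to N1, which carries a methyl group.

The step drawn here, read from left to right, is an uncatalysed transfer of two hydrogens from an alcohol to an imine.

Which bonds change? H7-C7 breaks and O3-H3 breaks, while H7-C2 forms and H3-N1 forms. C7-O3 rises to a double bond and C2-N1 drops to a single bond.

What should this cost? The forecaster reasoned that the two transfers had to be synchronized and that the carbon-hydrogen bond at C7 had to stretch considerably. It reasoned that no base or metal was there to polarize the hydroxyl. The forecaster judged such a transfer between neutral partners to be costly in the gas phase. It expected the ring on C7 to help a little by delocalizing a partial positive charge at C7. The forecaster thought the ethyl and methyl groups would roughly cancel.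

And the energy of the whole change? The alcohol-to-aldehyde part should be uphill, softened by conjugation of the new carbonyl with the ring. The imine-to-amine part should be downhill and somewhat larger in magnitude. The forecaster concluded that the net change would be exothermic.

How high is the climb? Here the level is ωB97M-V/def2-TZVP//B3LYP-D3(BJ)/def2-SVP in the gas phase, energies are told in electronic energy and a barrier is measured from the separated molecules, save where something else is named. The calculation gives a barrier that comes to 26.1 kcal/mol above the separated molecules, in electronic energy at ωB97M-V/def2-TZVP//B3LYP-D3(BJ)/def2-SVP in the gas phase. The blind forecast of 36.0 kcal/mol for the barrier in electronic energy above the separated molecules at ωB97M-V/def2-TZVP//B3LYP-D3(BJ)/def2-SVP in the gas phase proved 9.9 kcal/mol too high.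

Where else can the count start? The path also has a barrier that comes to 37.1 kcal/mol above the complex of the two partners, in electronic energy at ωB97M-V/def2-TZVP//B3LYP-D3(BJ)/def2-SVP in the gas phase. The optimised structures themselves carry a barrier that comes to 16.1 kcal/mol above the separated molecules, in electronic energy at B3LYP-D3(BJ)/def2-SVP in the gas phase. Counted from the complex of the two partners the barrier in electronic energy at B3LYP-D3(BJ)/def2-SVP in the gas phase is 15.2 kcal/mol higher than counted from the separated molecules. The depth of the complex is no sharp number here: in a double-zeta basis close partners borrow each other's basis functions, and that lowers both the complex and the transition state by a few kcal/mol against the separated molecules.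

What do other methods make of the same structures? Level after level on the same structures (the saddle point and the minima on both sides, from B3LYP-D3(BJ)/def2-SVP), the barrier in electronic energy above the separated molecules in the gas phase reads 16.1 kcal/mol at B3LYP-D3(BJ)/def2-SVP, 24.6 kcal/mol at B3LYP/6-31G(d), 17.3 kcal/mol at B3LYP-D3(BJ)/6-31G(d), 23.7 kcal/mol at M06-2X/6-31G(d) and 26.1 kcal/mol at ωB97M-V/def2-TZVP. Set against the geometry's own level, from B3LYP-D3(BJ)/def2-SVP to B3LYP/6-31G(d)//B3LYP-D3(BJ)/def2-SVP the barrier, counted from the separated molecules, rises by 8.5 kcal/mol; both barriers are in electronic energy in the gas phase. In the same comparison, from B3LYP-D3(BJ)/def2-SVP to B3LYP-D3(BJ)/6-31G(d)//B3LYP-D3(BJ)/def2-SVP the barrier, counted from the separated molecules, rises by 1.2 kcal/mol; both barriers are in electronic energy in the gas phase. The third comparison is of the same kind: from B3LYP-D3(BJ)/def2-SVP to M06-2X/6-31G(d)//B3LYP-D3(BJ)/def2-SVP the barrier, counted from the separated molecules, rises by 7.6 kcal/mol; both barriers are in electronic energy in the gas phase.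

Does a surrounding medium alter the picture? The barrier, counted from the separated molecules, moves by 0.8 kcal/mol on the way from the gas phase into a conductor-like polarizable continuum model of acetonitrile, at B3LYP-D3(BJ)/def2-SVP, in electronic energy: the two values count as about the same. Likewise, the barrier, counted from the separated molecules, moves by 0.8 kcal/mol on the way from the gas phase into the SMD (solvation model based on density) continuum model of acetonitrile, at B3LYP-D3(BJ)/def2-SVP, in electronic energy: the two values count as about the same. Two further continuum models complete the set: the barrier, counted from the separated molecules, moves by 0.5 kcal/mol on the way from the gas phase into a conductor-like polarizable continuum model of toluene, at B3LYP-D3(BJ)/def2-SVP, in electronic energy: the two values count as about the same, and the barrier, counted from the separated molecules, moves by 0.6 kcal/mol on the way from the gas phase into the SMD (solvation model based on density) continuum model of toluene, at B3LYP-D3(BJ)/def2-SVP, in electronic energy: the two values count as about the same.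

Where does the step lead? The path closes with a 0.0 kcal/mol reaction energy between the minima at the two ends of the path, in electronic energy at ωB97M-V/def2-TZVP//B3LYP-D3(BJ)/def2-SVP in the gas phase. The optimised structures show a 0.1 kcal/mol reaction energy between the minima at the two ends of the path, in electronic energy at B3LYP-D3(BJ)/def2-SVP in the gas phase. The two sides have a -5.7 kcal/mol reaction energy between the separate, relaxed molecules of the two sides, in electronic energy at ωB97M-V/def2-TZVP//B3LYP-D3(BJ)/def2-SVP in the gas phase. The blind forecast of -5.0 kcal/mol for the reaction energy in electronic energy between the separate, relaxed molecules of the two sides at ωB97M-V/def2-TZVP//B3LYP-D3(BJ)/def2-SVP in the gas phase proved 0.7 kcal/mol too high, which counts as a hit.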